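Two bonds at silicon have to change in `C[Si:7](C)(C)[O:4]/[CH:1]=[CH:5]\[CH:2]=[N:9]\C(F)F>>C[Si:7](C)(C)[N:9](C(F)F)/[CH:2]=[CH:5]\[CH:1]=[O:4]`: N9-Si7 forms and O4-Si7 breaks.

The step drawn here, read from left to right, is a 1,5-shift of a silyl group from oxygen to nitrogen.

The reactant is an open-chain molecule with a silyl enol ether at one end and an imine at the other. The five atoms O4, C1, C5, C2 and N9 make up the chain across which Si7 is shifted, with O4 and N9 as its two ends. Si7 carries three methyl groups, and in the reactant it is attached to O4. The oxygen O4 stands on C1, one carbon of the C5-C1 double bond, and C2 is joined to N9 by the imine double bond. N9 bears a difluoromethyl group. As drawn, O4 and C2 are cis across the C5-C1 double bond, and the difluoromethyl group is trans to C5 across the N9-C2 double bond.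

The product is also an open chain, a silylated enamine with an aldehyde at its far end. N9 now holds Si7 and the difluoromethyl group, and O4 is the aldehyde oxygen on C1. C1-O4 rises to a double bond and N9-C2 drops to a single bond. Within the chain, C2-C5 rises to a double bond and C5-C1 drops to a single bond. As drawn, N9 and C1 are cis across the new C2-C5 double bond.

Everything here is at B3LYP-D3(BJ)/def2-SVP in the gas phase, the geometries and harmonic frequencies too; a reaction energy here is the product side's energy less the reactant side's, taken between the reactant and the product, each at its lowest located minimum; the class is one in which one molecule becomes another. The electronic reaction energy of this step, 0.9 kcal/mol, becomes 1.3 kcal/mol with zero-point energy: the correction amounts to +0.4 kcal/mol. Zero-point energy is what vibrations hold even at absolute zero; as many molecules leave as entered, and what changes is how stiff the vibrations are. Over all 14,077 computed steps in which one molecule becomes another, whatever their class, none larger than 26 non-hydrogen atoms, around a median of 0.0 kcal/mol, four in five of the corrections lie from -0.9 kcal/mol to +1.8 kcal/mol; without a class to go by, the estimate is the electronic reaction energy itself, give or take 1.8 kcal/mol. Set apart as this class, 66 counted steps show a median correction of +0.7 kcal/mol, with +0.3 kcal/mol to +1.0 kcal/mol for four in five; this step lies inside that range. With the class known, add 0.7 kcal/mol to a further step's electronic reaction energy to get the one with zero-point energy, with a margin of 0.4 kcal/mol (how far that range reaches from its median); what the margin covers is the correction's spread, not the error of a reaction energy. Here the rule by the count of molecules leaves 0.9 kcal/mol as it stands, and the calculation gives 1.3 kcal/mol: a gap of 0.4 kcal/mol, inside that rule's margin of 1.8 kcal/mol. By the class's median, 0.9 kcal/mol plus 0.7 kcal/mol, the estimate for this step is 1.6 kcal/mol: a gap of 0.3 kcal/mol to the computed 1.3 kcal/mol, inside the class's margin of 0.4 kcal/mol; on this step the class's rule is the closer of the two.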